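At the reactant end of the path stand two separate molecules, the azide `Clc1ccc([N:4]=[N+:5]=[N-:3])cc1` and the cyano compound `COC(=O)[C:1]#[N:8]`. Each is closed in itself: no atom of the one is bonded to an atom of the other. In the azide, a chain of three nitrogen atoms runs N4, N5, N3. N4 carries the benzene ring, and the chlorine atom stands on the ring carbon opposite to it. N5, in the middle of the chain, bears the formal positive charge and N3, at its end, the formal negative one. In the partner, C1 carries the ester group and is joined to N8 by a triple bond; N8 has no other neighbour.

The step as drawn is `Clc1ccc([N:4]=[N+:5]=[N-:3])cc1.COC(=O)[C:1]#[N:8]>>COC(=O)[c:1]1[n:4](-c2ccc(Cl)cc2)[n:5][n:3][n:8]1`.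

The step drawn here, read from left to right, is a 1,3-dipolar cycloaddition of an organic azide to a cyano group.

The product `COC(=O)[c:1]1[n:8][n:3][n:5][n:4]1-c1ccc(Cl)cc1` holds a five-membered ring with four nitrogen atoms and one carbon atom. Its members are C1, N4, N5, N3 and N8. Two bonds form, N4-C1 and N3-N8, each joining one end of the azide chain to one end of C1-N8. C1-N8 is drawn triple on the left and as a ring bond on the right; N5-N3 belongs to the chain on the left and to the ring on the right. The chlorophenyl group stays on N4 and the ester group stays on C1.

The setting, unless another is named: electronic energy, B3LYP-D3(BJ)/def2-SVP, the gas phase, with a barrier measured from the complex of the two partners.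

The bond orders are of Wiberg's kind, in the IAO basis and the charges are IAO charges.

The atoms to look at are N4 and C1 on one side and N3 and N8 on the other. In the calculation, the point at 3% of the stretch of the path in which the bonds change has an electronic energy at B3LYP-D3(BJ)/def2-SVP in the gas phase of 13.5 kcal/mol above the complex of the two partners, with 2.34 Å for N4-C1 (bond order 0.08), 2.46 Å for N3-N8 (0.07).

Where, on the way to the ring of C1, N4, N5, N3 and N8, does the transition state lie? The transition state comes at 42% of the stretch of the path in which the bonds change.

How high does the energy stand at this saddle point? The path itself has a 25.4 kcal/mol barrier in electronic energy above the complex of the two partners at B3LYP-D3(BJ)/def2-SVP in the gas phase. Beside it stands a 28.5 kcal/mol barrier in electronic energy above the complex of the two partners at ωB97M-V/def2-TZVP//B3LYP-D3(BJ)/def2-SVP in the gas phase.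

Is the transition state for closing N4-C1 and N3-N8 early or late? Early or late is judged here by the bond orders: on average the two forming bonds have come 31% of their way at the transition state (early under 40%, late over 60%), which makes it early; the place on the way, in per cent of the stretch, is a second measure.

The path has a single stage.

The same four atoms, N4, C1, N3 and N8, are the ones to look at once more. Here, the point at 98% of the stretch of the path in which the bonds change has an electronic energy at B3LYP-D3(BJ)/def2-SVP in the gas phase of 15.3 kcal/mol below the complex of the two partners, with 1.39 Å for N4-C1 (bond order 1.18), 1.43 Å for N3-N8 (1.19).

The path goes on beyond the point at 98% of that stretch: the energy there is still 6.9 kcal/mol above the minimum at the product end of the path.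

The step has a reaction energy of -22.2 kcal/mol in electronic energy between the minima at the two ends of the path at B3LYP-D3(BJ)/def2-SVP in the gas phase.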